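In `C[C@:5]12[C@H](CC#N)C[C@H:9]([N:2]=[N:6]1)[N:8]=[N:4]2>>C[C:5]1=[N:6][N:2]=[CH:9]C[C@H]1CC#N.[N:8]#[N:4]`, C5 carries a methyl group, the carbon next to C5 carries a cyanomethyl group, and C9 carries one hydrogen beside a methylene. Three bridges join C5 and C9: N6 with N2, N4 with N8, and the two saturated carbons. The step drawn here, read from left to right, is a retro-Diels-Alder loss of dinitrogen from the bicyclic adduct of an azine and an alkene.

What must change? C5-N4 and N8-C9 break, and N4 and N8 leave as dinitrogen. C5-N6 rises to a double bond, C9-N2 rises to a double bond, and N2-N6 drops to a single bond.

What could be foreseen from the drawing alone? The forecaster reasoned that a strong triple bond forming in the leaving group should make the barrier easy to pass. It expected a reaction energy dominated by the formation of dinitrogen. Conjugation in the new ring was thought to add to that driving force.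

What has to be settled before any figure can be trusted? The level is ωB97M-V/def2-TZVP//B3LYP-D3(BJ)/def2-SVP in the gas phase and the energies are given in electronic energy, unless something else is named; a barrier is counted from the reactant at its lowest located minimum. How high, then, is the saddle point? The calculation places it at a barrier of 12.8 kcal/mol in electronic energy above the reactant at its lowest located minimum at ωB97M-V/def2-TZVP//B3LYP-D3(BJ)/def2-SVP in the gas phase. On the height of the climb, the blind forecast of 22.0 kcal/mol for the barrier in electronic energy above the reactant at its lowest located minimum at ωB97M-V/def2-TZVP//B3LYP-D3(BJ)/def2-SVP in the gas phase came out 9.2 kcal/mol too high.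

Yet is a bare electronic energy the quantity anyone should quote? The zero-point correction gives a barrier of 10.8 kcal/mol in electronic energy with zero-point energy above the reactant at its lowest located minimum at ωB97M-V/def2-TZVP//B3LYP-D3(BJ)/def2-SVP in the gas phase. Next in line is enthalpy, with a barrier of 11.2 kcal/mol in enthalpy above the reactant at its lowest located minimum at ωB97M-V/def2-TZVP//B3LYP-D3(BJ)/def2-SVP in the gas phase.

The free energy of activation is the difference in free energy between the saddle point and the reactant, the quantity that enters a rate expression. For this step the calculation reports a barrier of 10.4 kcal/mol in free energy (harmonic, 1 atm) above the reactant at its lowest located minimum at ωB97M-V/def2-TZVP//B3LYP-D3(BJ)/def2-SVP in the gas phase. Does the treatment of the low modes matter? Handled after Grimme, they give a barrier of 10.5 kcal/mol in free energy (low modes after Grimme, 1 atm) above the reactant at its lowest located minimum at ωB97M-V/def2-TZVP//B3LYP-D3(BJ)/def2-SVP in the gas phase. And the standard state? A change of it leads to a barrier of 10.4 kcal/mol in free energy (harmonic, 1 M) above the reactant at its lowest located minimum at ωB97M-V/def2-TZVP//B3LYP-D3(BJ)/def2-SVP in the gas phase and to a barrier of 10.5 kcal/mol in free energy (low modes after Grimme, 1 M) above the reactant at its lowest located minimum at ωB97M-V/def2-TZVP//B3LYP-D3(BJ)/def2-SVP in the gas phase.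

One question remains about the count itself: which minimum serves as its zero? The path's own end offers a second zero, and from there the climb comes to a barrier of 12.8 kcal/mol in electronic energy above the minimum at the reactant end of the path at ωB97M-V/def2-TZVP//B3LYP-D3(BJ)/def2-SVP in the gas phase.

Where does the step lead? The path shows a -38.2 kcal/mol reaction energy in electronic energy between the minima at the two ends of the path at ωB97M-V/def2-TZVP//B3LYP-D3(BJ)/def2-SVP in the gas phase. The same path also has a -36.2 kcal/mol reaction energy in electronic energy between the minima at the two ends of the path at B3LYP-D3(BJ)/def2-SVP in the gas phase. The step has a -36.6 kcal/mol reaction energy in electronic energy between the separate, relaxed molecules of the two sides at ωB97M-V/def2-TZVP//B3LYP-D3(BJ)/def2-SVP in the gas phase. The blind forecast of -45.0 kcal/mol for the reaction energy in electronic energy between the separate, relaxed molecules of the two sides at ωB97M-V/def2-TZVP//B3LYP-D3(BJ)/def2-SVP in the gas phase came out 8.4 kcal/mol too low.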